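The reaction as drawn is `C[C:9]#[N+:1][N-:2]/[C:8](C)=[N:6]/C1OCCO1>>C[c:9]1[n:1][n:2][c:8](C)[n:6]1C1OCCO1`. The step drawn here, read from left to right, is a ring closure of an N-imidoyl nitrile imine to a 4H-1,2,4-triazole. A methyl group sits on C9, the carbon end of the nitrile imine unit, and a triple bond joins C9 to N1. N1 carries the formal positive charge and its neighbour N2 the formal negative charge. A single bond links N2 to C8, which bears a second methyl group and a double bond to N6. N6 carries a five-membered ring with two oxygen atoms, attached through the carbon that lies between them. The atoms C9, N1, N2, C8 and N6 make up an open chain with C9 and N6 at its ends. In the step, C9-N6 forms and closes a five-membered ring. C9-N1 drops to a double bond, N2-C8 rises to a double bond, and C8-N6 drops to a single bond. The product is neutral, with no formal charge on N1 or N2; N6 is a ring nitrogen with three bonds to carbon, and C9 is bonded to N1, N6 and its methyl group. In this class one molecule passes through the saddle point; level, geometries and harmonic frequencies: B3LYP-D3(BJ)/def2-SVP, gas phase; both barriers count from the reactant at its lowest located minimum. No vibration is ever at rest; what all of them keep at absolute zero is the zero-point energy, and its change enters the barrier. For this step the calculation gives 4.3 kcal/mol in electronic energy and 3.8 kcal/mol with zero-point energy: its correction is -0.5 kcal/mol. 33 steps counted for the class: a median correction of -0.5 kcal/mol, four in five between -0.7 kcal/mol and -0.4 kcal/mol; this step's correction lies inside that range. The rule to carry over: electronic barrier less 0.5 kcal/mol gives the barrier with zero-point energy, within 0.2 kcal/mol for at least four in five counted steps. For this step the median correction gives 3.8 kcal/mol, the computed barrier 3.8 kcal/mol: a gap of 0.0 kcal/mol, inside the margin.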